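`CC(=O)[CH:5]=[N+:2]=[N-:4].CCO[C:7](C)=[CH2:8]`

Student: How high is the barrier of this cycloaddition, and how does the number depend on the level at which it is evaluated?

Tutor: Begin with the ring of atoms in which the bonds change. At the saddle point the reacting atoms C5, N2, N4, C7 and C8 form a ring of five atoms, with the acetyl carbonyl group s-cis to the reacting C5-N2 double bond. The partners are `CC(=O)[CH:5]=[N+:2]=[N-:4]` and `CCO[C:7](C)=[CH2:8]`. In the diazo compound, C5 carries the acetyl group and is joined to N2, which is joined to the terminal N4. In the enol ether, C7 carries the ethoxy and the methyl group, and C8 is the methylene end. Two new bonds close the ring: C5-C8 forms and N4-C7 forms. Inside the partners, C5-N2 drops to a single bond and C8-C7 drops to a single bond. What results is `CCO[C@@:7]1(C)[N:4]=[N:2][C@H:5](C(C)=O)[CH2:8]1`.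

Now to your question. One convention comes before any number: unless something else is named, an energy here is an electronic energy at B3LYP-D3(BJ)/def2-SVP in the gas phase, and a barrier is counted from the separated molecules. The saddle point and the minima on both sides were optimised at that level, and every other level is a single point on those geometries.

How high is the climb at the geometry's own level? The calculation finds a barrier of 22.0 kcal/mol in electronic energy above the separated molecules at B3LYP-D3(BJ)/def2-SVP in the gas phase, and beside it stands a reaction energy of -23.9 kcal/mol in electronic energy between the separate, relaxed molecules of the two sides at B3LYP-D3(BJ)/def2-SVP in the gas phase.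

What does the same method give when its dispersion term is left out? The answer is a barrier of 30.2 kcal/mol in electronic energy above the separated molecules at B3LYP/def2-SVP//B3LYP-D3(BJ)/def2-SVP in the gas phase. Said from the other side, at B3LYP-D3(BJ)/def2-SVP, in electronic energy, the D3(BJ) dispersion term lowers the barrier, counted from the separated molecules, by 8.2 kcal/mol.

What comes of another basis set? Computed there is a barrier of 20.2 kcal/mol in electronic energy above the separated molecules at B3LYP-D3(BJ)/6-31G(d)//B3LYP-D3(BJ)/def2-SVP in the gas phase; set against B3LYP-D3(BJ)/def2-SVP, B3LYP-D3(BJ)/6-31G(d)//B3LYP-D3(BJ)/def2-SVP lowers the barrier, counted from the separated molecules, by 1.7 kcal/mol, both in electronic energy in the gas phase.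

Next in line is M06-2X/6-31G(d). Here the saddle point has a barrier of 24.4 kcal/mol in electronic energy above the separated molecules at M06-2X/6-31G(d)//B3LYP-D3(BJ)/def2-SVP in the gas phase, and set against B3LYP-D3(BJ)/def2-SVP, M06-2X/6-31G(d)//B3LYP-D3(BJ)/def2-SVP raises the barrier, counted from the separated molecules, by 2.4 kcal/mol, both in electronic energy in the gas phase.

The remaining level yields a barrier of 29.3 kcal/mol in electronic energy above the separated molecules at ωB97X-D/def2-TZVP//B3LYP-D3(BJ)/def2-SVP in the gas phase. As for its shift, set against B3LYP-D3(BJ)/def2-SVP, ωB97X-D/def2-TZVP//B3LYP-D3(BJ)/def2-SVP raises the barrier, counted from the separated molecules, by 7.4 kcal/mol, both in electronic energy in the gas phase.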